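Five atoms make up the ring at the saddle point of the step `C[CH:9]=[N+:2]=[N-:6].CCS[CH:4]=[CH2:1]>>CCS[C@H:4]1[C@@H:9](C)[N:2]=[N:6][CH2:1]1`: C9, N2, N6, C1 and C4. In the first molecule, C9 bears a methyl group, N2 a positive formal charge and N6 a negative one. In the second molecule, C4 bears a sulfur atom with an ethyl group on it, and C1 is the methylene end of the double bond. The step drawn here, read from left to right, is a 1,3-dipolar cycloaddition of a diazo compound to an alkene. Two bonds form, C9-C4 and N6-C1, and these close a ring in which N2 and N6 are joined by a double bond. C9-N2 drops to a single bond, and so does C4-C1. The methyl group and the sulfur atom end up on neighbouring ring atoms, C9 and C4.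

The saddle point and the minima on both sides were optimised at B3LYP-D3(BJ)/def2-SVP, and every other level named here is a single point on those geometries. The level is B3LYP-D3(BJ)/def2-SVP in the gas phase, the energies are given in electronic energy and a barrier is counted from the separated molecules, unless something else is named. What does each of the other levels do to the barrier? How high is the barrier at each level, and what reaction energy goes with it?

The shifts come first, starting with the level that keeps the basis set of the optimisation. With that basis set kept, going from B3LYP-D3(BJ)/def2-SVP to ωB97X-D/def2-SVP//B3LYP-D3(BJ)/def2-SVP, in electronic energy in the gas phase, raises the barrier, counted from the separated molecules, by 3.4 kcal/mol. With another basis set and another method, going from B3LYP-D3(BJ)/def2-SVP to M06-2X/6-31G(d)//B3LYP-D3(BJ)/def2-SVP, in electronic energy in the gas phase, raises the barrier, counted from the separated molecules, by 1.6 kcal/mol. The two remaining levels share one basis set. For the first of them, going from B3LYP-D3(BJ)/def2-SVP to PBE0-D3(BJ)/def2-TZVP//B3LYP-D3(BJ)/def2-SVP, in electronic energy in the gas phase, raises the barrier, counted from the separated molecules, by 1.7 kcal/mol. For the second, going from B3LYP-D3(BJ)/def2-SVP to ωB97M-V/def2-TZVP//B3LYP-D3(BJ)/def2-SVP, in electronic energy in the gas phase, raises the barrier, counted from the separated molecules, by 4.2 kcal/mol.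

Now the barriers themselves, in the same order of levels. The level of the optimisation has a barrier that comes to 12.5 kcal/mol in electronic energy above the separated molecules at B3LYP-D3(BJ)/def2-SVP in the gas phase. The level with the basis set kept has a barrier that comes to 15.9 kcal/mol in electronic energy above the separated molecules at ωB97X-D/def2-SVP//B3LYP-D3(BJ)/def2-SVP in the gas phase. The next single point yields a barrier that comes to 14.1 kcal/mol in electronic energy above the separated molecules at M06-2X/6-31G(d)//B3LYP-D3(BJ)/def2-SVP in the gas phase. Of the two levels that share a basis set, one has a barrier that comes to 14.2 kcal/mol in electronic energy above the separated molecules at PBE0-D3(BJ)/def2-TZVP//B3LYP-D3(BJ)/def2-SVP in the gas phase. The other has a barrier that comes to 16.7 kcal/mol in electronic energy above the separated molecules at ωB97M-V/def2-TZVP//B3LYP-D3(BJ)/def2-SVP in the gas phase.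

The remaining question concerns the two ends of the path, the ring as drawn against the two starting molecules. The level of the optimisation has a reaction energy that comes to -33.2 kcal/mol in electronic energy between the separate, relaxed molecules of the two sides at B3LYP-D3(BJ)/def2-SVP in the gas phase. The level with its basis set has a reaction energy that comes to -39.8 kcal/mol in electronic energy between the separate, relaxed molecules of the two sides at ωB97X-D/def2-SVP//B3LYP-D3(BJ)/def2-SVP in the gas phase. The next single point yields a reaction energy that comes to -42.3 kcal/mol in electronic energy between the separate, relaxed molecules of the two sides at M06-2X/6-31G(d)//B3LYP-D3(BJ)/def2-SVP in the gas phase. Of the last two levels, one has a reaction energy that comes to -37.5 kcal/mol in electronic energy between the separate, relaxed molecules of the two sides at PBE0-D3(BJ)/def2-TZVP//B3LYP-D3(BJ)/def2-SVP in the gas phase. The other has a reaction energy that comes to -38.2 kcal/mol in electronic energy between the separate, relaxed molecules of the two sides at ωB97M-V/def2-TZVP//B3LYP-D3(BJ)/def2-SVP in the gas phase.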